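`N=[C:8]=[CH2:3].O=[CH2:7]`

The ring to watch has four atoms at the saddle point: C3, C7, H7 and C8. The reaction as drawn is `N=[C:8]=[CH2:3].O=[CH2:7]>>[H]/N=[CH:8]/[CH2:3][CH:7]=O`. The steps of one class all share one pattern of changing bonds between the same elements; in this step a carbon-carbon bond forms, a carbon-hydrogen bond forms, a carbon-hydrogen bond breaks and a carbon-carbon double bond becomes a single bond; the members are steps that start from two molecules, taken from a public data set and computed anew. The sorting looks at the changing bonds and at which of them share an atom, at nothing beyond in the molecules; the members hold up to 10 non-hydrogen atoms. One molecule, `N=[C:8]=[CH2:3]`, is ketenimine, a chain of three heavy atoms joined by two double bonds. C3 is its methylene end and carries two hydrogens. C8, in the middle of the chain, carries no hydrogen and is double-bonded to C3 on one side and to a nitrogen on the other; that nitrogen bears one hydrogen. The other molecule, `O=[CH2:7]`, is formaldehyde. Its carbon, C7, is double-bonded to oxygen and carries two hydrogens, one of which is H7. Neither molecule holds a substituent beyond hydrogen. The step takes H7 off C7 and puts it on C8: C7-H7 breaks and C8-H7 forms. In the same step C3-C7 forms, a new carbon-carbon bond between the methylene end and the carbonyl carbon, and C3-C8 drops to a single bond. The product, `[H]/N=[CH:8]/[CH2:3][CH:7]=O`, is new in those two bonds: C3 is a methylene group between C7 and C8, C7 is an aldehyde carbon with one hydrogen left, and C8 is an imine carbon bearing the former H7. Measured from the separated molecules, the two barriers share one level, B3LYP-D3(BJ)/def2-SVP, which also gave geometries and harmonic frequencies; each gas counts as ideal, 1 atm, 298.15 K; in this class two molecules meet at the saddle point. Three terms lead from the electronic barrier to the free energy of activation: zero-point energy, thermal enthalpy, and minus the temperature times the entropy, each as a change. +10.8 kcal/mol: that is the correction of this step, whose barrier is 41.6 kcal/mol in electronic energy and 52.4 kcal/mol in free energy. By itself the entropy term is +11.5 kcal/mol: two molecules that moved freely are one unit at the saddle point, and that motion is now vibration. Four in five of 72 counted steps of the class show a correction from +10.0 kcal/mol to +14.5 kcal/mol, median +12.5 kcal/mol; this step's correction lies inside that range. On a further step of the class add 12.5 kcal/mol to the electronic barrier and keep a margin of 2.5 kcal/mol: that held in at least four of five counted steps. The rule's answer for this step is 54.1 kcal/mol, the calculated barrier 52.4 kcal/mol; they part by 1.7 kcal/mol: inside the margin.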